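`COC(=O)C[C:4](=O)[O:6]/[CH:2]=[N:8]/C`

The bonds to be made and broken lie among N8, C4 and O6 in `COC(=O)C[C:4](=O)[O:6]/[CH:2]=[N:8]/C>>COC(=O)C[C:4](=O)[N:8](C)[CH:2]=[O:6]`. The step drawn here, read from left to right, is a Mumm rearrangement. The reactant, `COC(=O)C[C:4](=O)[O:6]/[CH:2]=[N:8]/C`, is an open chain with no ring and no formal charge on any atom. Its carbon C2 bears one hydrogen and stands between two heteroatoms: a double bond joins it to N8, and a single bond joins it to O6. N8 carries a methyl group and has no other substituent besides C2. O6 is the bridge between C2 and the acyl carbon C4. C4 bears a carbonyl oxygen, which keeps its double bond, and a methylene group. That methylene group carries a methyl ester group, which is unchanged on both sides of the arrow. The acyl group passes from O6 to N8: N8-C4 forms and O6-C4 breaks. One bond forms and one breaks, and the two bonds at C2 trade order: C2-O6 rises to a double bond, and C2-N8 drops to a single bond. C2 keeps its hydrogen, and no hydrogen changes place in the step. In the product, `COC(=O)C[C:4](=O)[N:8](C)[CH:2]=[O:6]`, N8 is a nitrogen with three carbon substituents: the methyl group, the acyl carbon C4 and C2, which is now a formyl carbon with O6 as its carbonyl oxygen. The geometries come from B3LYP-D3(BJ)/def2-SVP; the barriers, electronic energies in the gas phase, count from the reactant at its lowest located minimum. The barrier of this step: 21.8 kcal/mol at B3LYP-D3(BJ)/def2-SVP; 24.0 kcal/mol at ωB97M-V/def2-TZVP; the move, +2.2 kcal/mol. Eight of ten of the 96 steps of its class computed alike show a move between +0.8 kcal/mol and +2.7 kcal/mol, with a median of +1.9 kcal/mol: this step lies inside that span. The barrier at B3LYP-D3(BJ)/def2-SVP with the class's median added came within 1.1 kcal/mol of the barrier at ωB97M-V/def2-TZVP in eight of ten or more of these steps: allow for as much on a next step of the class. For this step too the sum came within the allowance: 23.7 kcal/mol, 0.3 kcal/mol from its barrier at ωB97M-V/def2-TZVP; without the median added the miss is 2.2 kcal/mol; this step is one of the 96 steps counted.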